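Student: When someone quotes "the barrier" of this cycloaddition, which number do they mean?

Tutor: Start with the drawn structures. The diene is `CO[c:1]1o[cH:8][cH:5][cH:9]1`, a five-membered ring with one oxygen; C1 carries a methoxy group and sits next to the ring oxygen, and C8, on the other side of that oxygen, carries only hydrogen. The partner is `O=C(C(F)(F)F)[CH:3]=[CH2:6]`: C3 bears the ketone carbonyl, which in turn holds a trifluoromethyl group, and C6 is the methylene end. In the step, C1-C6 forms and C8-C3 forms, while C9-C5 rises to a double bond and C3-C6, C1-C9 and C8-C5 drop to single bonds. The product is `CO[C@]12C=C[C@H](O1)[C@@H](C(=O)C(F)(F)F)C2`, and the reacting atoms form a ring of six atoms at the saddle point, which is endo, with the ketone carbonyl s-cis to the reacting C3-C6 double bond.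

The forecaster reasoned that the methoxy group pushes electrons into the diene and that the acyl group with its fluorines makes the alkene a strong electrophile. Such a pairing should react easily for a furan, although giving up the ring's cyclic stabilisation was expected to cost something. For the reaction energy, the forecaster argued that this loss would not be wholly repaid, yet that trading two pi bonds for two sigma bonds should still place the adduct below the reactants.

Before any number, the convention: barriers are counted from the separated molecules; unless something else is named they are given in electronic energy, in the gas phase, at ωB97M-V/def2-TZVP//B3LYP-D3(BJ)/def2-SVP. In that convention the calculation finds a barrier of 13.2 kcal/mol in electronic energy above the separated molecules at ωB97M-V/def2-TZVP//B3LYP-D3(BJ)/def2-SVP in the gas phase. The blind forecast of 10.0 kcal/mol for the barrier in electronic energy above the separated molecules at ωB97M-V/def2-TZVP//B3LYP-D3(BJ)/def2-SVP in the gas phase was 3.2 kcal/mol too low. For the energy of the adduct, the blind forecast of -18.0 kcal/mol for the reaction energy in electronic energy between the separate, relaxed molecules of the two sides at ωB97M-V/def2-TZVP//B3LYP-D3(BJ)/def2-SVP in the gas phase was 0.5 kcal/mol too low, which counts as a hit.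

Now change the kind of energy. Zero-point energy is the vibrational energy that a molecule keeps even in its lowest vibrational state. With it included we have a barrier of 14.3 kcal/mol in electronic energy with zero-point energy above the separated molecules at ωB97M-V/def2-TZVP//B3LYP-D3(BJ)/def2-SVP in the gas phase. The next kind is a barrier of 13.7 kcal/mol in enthalpy above the separated molecules at ωB97M-V/def2-TZVP//B3LYP-D3(BJ)/def2-SVP in the gas phase. Then comes a barrier of 28.1 kcal/mol in free energy (harmonic, 1 atm) above the separated molecules at ωB97M-V/def2-TZVP//B3LYP-D3(BJ)/def2-SVP in the gas phase. Treating the low modes differently yields a barrier of 28.6 kcal/mol in free energy (low modes after Grimme, 1 atm) above the separated molecules at ωB97M-V/def2-TZVP//B3LYP-D3(BJ)/def2-SVP in the gas phase, and the other standard state yields a barrier of 26.7 kcal/mol in free energy (low modes after Grimme, 1 M) above the separated molecules at ωB97M-V/def2-TZVP//B3LYP-D3(BJ)/def2-SVP in the gas phase.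

Next, keep the geometries and change the level: the barrier in electronic energy above the separated molecules in the gas phase, always with the saddle point and the minima on both sides as optimised at B3LYP-D3(BJ)/def2-SVP, comes to 7.8 kcal/mol at B3LYP-D3(BJ)/def2-SVP, 16.4 kcal/mol at B3LYP/6-31G(d), 9.2 kcal/mol at M06-2X/6-31G(d) and 13.2 kcal/mol at ωB97M-V/def2-TZVP. Against the geometry's own level, in electronic energy in the gas phase, the change from B3LYP-D3(BJ)/def2-SVP to B3LYP/6-31G(d)//B3LYP-D3(BJ)/def2-SVP raises the barrier, counted from the separated molecules, by 8.6 kcal/mol. Likewise, in electronic energy in the gas phase, the change from B3LYP-D3(BJ)/def2-SVP to M06-2X/6-31G(d)//B3LYP-D3(BJ)/def2-SVP raises the barrier, counted from the separated molecules, by 1.4 kcal/mol.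

The medium remains. Going from the gas phase to the SMD (solvation model based on density) continuum model of toluene at B3LYP-D3(BJ)/def2-SVP, in electronic energy, moves the barrier, counted from the separated molecules, by 0.1 kcal/mol, which counts as about the same. Going from the gas phase to the SMD (solvation model based on density) continuum model of acetonitrile at B3LYP-D3(BJ)/def2-SVP, in electronic energy, moves the barrier, counted from the separated molecules, by 0.2 kcal/mol, which counts as about the same.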